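`C[N:1](C)/C(O)=[CH:4]\[CH3:8]`

Let us start with the bonds. C8-N1 forms and C8-C4 breaks, and that is the whole list. We draw the reactant with its labels, `C[N:1](C)/C(O)=[CH:4]\[CH3:8]`. C8 is the methyl group on the alkene carbon C4. N1 is the nitrogen of the dimethylamino group, and it sits on the neighbouring alkene carbon, the one that also bears the hydroxyl group. So the methyl group has to leave C4 and arrive at N1, across the carbon that joins the two.

Now the product, `[H]/[C-:4]=C(\O)[N+:1](C)(C)[CH3:8]`. N1 carries three methyl groups and a formal positive charge. C4 keeps its hydrogen and its double bond, and it carries a formal negative charge. A neutral molecule turns into one with two opposite formal charges on atoms that stand one carbon apart.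

At the saddle point the reacting atoms form a ring of four atoms: N1, the carbon between, C4 and the migrating C8.

What do we want to know? How high is the climb to that ring, and where does the product end of the path lie? And then the question for today: how much does the answer move when we keep the geometries and change the level?

A word on conventions as we reach for energies: unless something else is named, an energy here is an electronic energy at B3LYP-D3(BJ)/def2-SVP in the gas phase, and a barrier is counted from the minimum at the reactant end of the path.

For the climb the calculation gives a barrier in electronic energy above the minimum at the reactant end of the path at B3LYP-D3(BJ)/def2-SVP in the gas phase that comes to 107.8 kcal/mol. For the product end it gives a reaction energy in electronic energy between the minima at the two ends of the path at B3LYP-D3(BJ)/def2-SVP in the gas phase that comes to 72.0 kcal/mol.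

Next we go through the other levels, each as a single point on the same set of optimised structures. We begin with the closest relative by name, where the calculation gives a barrier in electronic energy above the minimum at the reactant end of the path at B3LYP/def2-SVP//B3LYP-D3(BJ)/def2-SVP in the gas phase that comes to 109.6 kcal/mol. Against our starting level, going from B3LYP-D3(BJ)/def2-SVP to B3LYP/def2-SVP//B3LYP-D3(BJ)/def2-SVP, in electronic energy in the gas phase, raises the barrier, counted from the minimum at the reactant end of the path, by 1.8 kcal/mol. The product end there comes out as a reaction energy in electronic energy between the minima at the two ends of the path at B3LYP/def2-SVP//B3LYP-D3(BJ)/def2-SVP in the gas phase that comes to 74.1 kcal/mol.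

Then we change both parts of the name, and the calculation gives a barrier in electronic energy above the minimum at the reactant end of the path at M06-2X/def2-TZVP//B3LYP-D3(BJ)/def2-SVP in the gas phase that comes to 109.8 kcal/mol. Here going from B3LYP-D3(BJ)/def2-SVP to M06-2X/def2-TZVP//B3LYP-D3(BJ)/def2-SVP, in electronic energy in the gas phase, raises the barrier, counted from the minimum at the reactant end of the path, by 2.0 kcal/mol. For the product end we write down a reaction energy in electronic energy between the minima at the two ends of the path at M06-2X/def2-TZVP//B3LYP-D3(BJ)/def2-SVP in the gas phase that comes to 65.3 kcal/mol.

One level is left on the board, and for the climb the calculation gives a barrier in electronic energy above the minimum at the reactant end of the path at ωB97M-V/def2-TZVP//B3LYP-D3(BJ)/def2-SVP in the gas phase that comes to 109.2 kcal/mol. For the product end it gives a reaction energy in electronic energy between the minima at the two ends of the path at ωB97M-V/def2-TZVP//B3LYP-D3(BJ)/def2-SVP in the gas phase that comes to 66.5 kcal/mol. As for the shift, going from B3LYP-D3(BJ)/def2-SVP to ωB97M-V/def2-TZVP//B3LYP-D3(BJ)/def2-SVP, in electronic energy in the gas phase, raises the barrier, counted from the minimum at the reactant end of the path, by 1.5 kcal/mol.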